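`C/[N+:9]([CH2-:6])=[CH:5]/[C:8](C)=O.C/[CH:4]=[CH:2]\OC(F)(F)F`

What happens to the barrier of this ring closure when the group on C2 of the alkene is trifluoromethoxy in one case and cyanomethyl in the other?

Let us start with the drawing. The trifluoromethoxy member is `C/[N+:9]([CH2-:6])=[CH:5]/[C:8](C)=O.C/[CH:4]=[CH:2]\OC(F)(F)F>>C[N:9]1[CH2:6][C@H:2](OC(F)(F)F)[C@H:4](C)[C@H:5]1[C:8](C)=O`. The cyanomethyl member keeps that dipole and takes the alkene `C/[CH:4]=[CH:2]\CC#N`. In the dipole, N9 stands between C5 and C6 and carries a methyl group. C5 carries an acetyl group through C8, and C6 is a bare methylene end. On the alkene, C4 carries a methyl group and C2 carries the group that varies. C5-C4 is a new bond, and C6-C2 is the other new bond.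

The change therefore sits on C2, an atom that gains a bond. In the trifluoromethoxy member an oxygen is bonded directly to C2. In the cyanomethyl member a methylene stands between C2 and the cyano group.

The forecaster reasoned that the cyano group would be too remote to conjugate with the double bond. It reasoned that this alkene would be unpolarized and sluggish toward the dipole. The forecaster thought that the oxygen lone pair would make C4 the electron-rich carbon and C2 the electron-poor one. It expected a nucleophilic C6 to bond to C2 and an electrophilic C5 to bond to C4, which it saw as a match with the dipole, but this polarity is probably mistaken, since the acetyl group should make C5 the nucleophilic end and leave C6 the electrophilic one. The forecaster concluded that the trifluoromethoxy member would have the lower barrier and estimated the gap.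

Here the level is ωB97M-V/def2-TZVP//B3LYP-D3(BJ)/def2-SVP in the gas phase, energies are told in electronic energy and a barrier is measured from the separated molecules, save where something else is named. The members are compared by their endo transition states, and the exo ones are left out. The blind forecast that the trifluoromethoxy member would have the lower barrier does not hold: the barrier in electronic energy above the separated molecules at ωB97M-V/def2-TZVP//B3LYP-D3(BJ)/def2-SVP in the gas phase for the cyanomethyl member, 5.8 kcal/mol, is lower than that for the trifluoromethoxy member, 7.3 kcal/mol. As for the size of the gap, the blind forecast of 2.0 kcal/mol for the gap by which the trifluoromethoxy member would lie below the other, both barriers taken in electronic energy above the separated molecules at ωB97M-V/def2-TZVP//B3LYP-D3(BJ)/def2-SVP in the gas phase, came out 3.5 kcal/mol too large. In the calculation, the barrier in electronic energy above the separated molecules at ωB97M-V/def2-TZVP//B3LYP-D3(BJ)/def2-SVP in the gas phase of the trifluoromethoxy member lies 1.5 kcal/mol above that of the cyanomethyl member.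

Now we can look at the two transition states. By bond order is meant the Wiberg bond order in the IAO basis, by charge the IAO charge, at B3LYP-D3(BJ)/def2-SVP. The bond to ask about next is C6-C2, on the atom that carries the change, and then C5-C4. Both belong in one comparison with the charges on the neighbouring atoms: the two members are about the same in the share of its change in bond order that C5-C4 has made, the share of its change in bond order that C6-C2 has made, the charge on C5, the charge on C6 and the charge on C4, all at the transition state.

That leaves the charge on C2, the atom with the varied group. The charge on C2 at the transition state of the cyanomethyl member, -0.17 e, is more negative than that at the transition state of the trifluoromethoxy member, 0.00 e.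

On the position of the saddle point along the path, the transition state is early in both members. Turning to where the step ends, the reaction energy in electronic energy between the separate, relaxed molecules of the two sides at ωB97M-V/def2-TZVP//B3LYP-D3(BJ)/def2-SVP in the gas phase for the cyanomethyl member, -57.0 kcal/mol, and that for the trifluoromethoxy member, -57.4 kcal/mol, are about the same.

One last look at the two barriers: the barrier in electronic energy above the separated molecules at B3LYP-D3(BJ)/def2-SVP in the gas phase for the cyanomethyl member, 1.1 kcal/mol, is lower than that for the trifluoromethoxy member, 3.0 kcal/mol.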